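`C[n:3]1[n:6][n:4][c:7](-c2ccc(Cc3ccccc3)o2)[n:9]1`

Let us look at what we have on the board. The ring has five members, four nitrogens and one carbon. N3 carries a methyl group, and C7 carries a furan ring, which in turn bears a benzyl group on its other carbon next to the ring oxygen. N3 is bonded to N6 and N9, C7 is bonded to N4 and N9, and N6 is bonded to N4. We write the step out: `C[n:3]1[n:6][n:4][c:7](-c2ccc(Cc3ccccc3)o2)[n:9]1>>C[N-:3][N+:9]#[C:7]c1ccc(Cc2ccccc2)o1.[N:6]#[N:4]`. As drawn, from left to right, this step is a loss of dinitrogen from a 2,5-disubstituted tetrazole to a nitrile imine.

Now we read the two sides. C7-N4 breaks and N3-N6 breaks. N6 and N4 leave as a molecule of their own, drawn with a triple bond. What stays is an open chain: the methyl group on N3, then N9, then C7 with the furan ring. N3 is drawn with a negative formal charge, N9 with a positive one, and N9 and C7 are joined by a drawn triple bond.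

Two things are open. How high is the saddle point between these two sides, and what energy separates the sides? And how far do those numbers differ from level to level on the same set of structures?

We take our structures from B3LYP-D3(BJ)/def2-SVP: the saddle point and the minima on both sides are optimised there, and every other level we visit is a single point on them. Unless something else is named, an energy here is an electronic energy at B3LYP-D3(BJ)/def2-SVP in the gas phase, and a barrier is counted from the reactant at its lowest located minimum. For the structures on the board, the calculation finds a barrier of 43.3 kcal/mol in electronic energy above the reactant at its lowest located minimum at B3LYP-D3(BJ)/def2-SVP in the gas phase. Across the whole step we have a 23.9 kcal/mol reaction energy in electronic energy between the separate, relaxed molecules of the two sides at B3LYP-D3(BJ)/def2-SVP in the gas phase.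

We hold the structures and turn to another basis set, and the climb comes out as a barrier of 39.7 kcal/mol in electronic energy above the reactant at its lowest located minimum at B3LYP-D3(BJ)/def2-TZVP//B3LYP-D3(BJ)/def2-SVP in the gas phase. For the step as a whole there is a 16.7 kcal/mol reaction energy in electronic energy between the separate, relaxed molecules of the two sides at B3LYP-D3(BJ)/def2-TZVP//B3LYP-D3(BJ)/def2-SVP in the gas phase. Going from B3LYP-D3(BJ)/def2-SVP to B3LYP-D3(BJ)/def2-TZVP//B3LYP-D3(BJ)/def2-SVP, in electronic energy in the gas phase, lowers the barrier, counted from the reactant at its lowest located minimum, by 3.6 kcal/mol.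

Next on our list we write down a barrier of 41.8 kcal/mol in electronic energy above the reactant at its lowest located minimum at B3LYP/6-31G(d)//B3LYP-D3(BJ)/def2-SVP in the gas phase. Beside it goes a 21.0 kcal/mol reaction energy in electronic energy between the separate, relaxed molecules of the two sides at B3LYP/6-31G(d)//B3LYP-D3(BJ)/def2-SVP in the gas phase. Going from B3LYP-D3(BJ)/def2-SVP to B3LYP/6-31G(d)//B3LYP-D3(BJ)/def2-SVP, in electronic energy in the gas phase, lowers the barrier, counted from the reactant at its lowest located minimum, by 1.5 kcal/mol.

We now take a different functional with the basis set we just used, and this time the calculation has a barrier of 51.6 kcal/mol in electronic energy above the reactant at its lowest located minimum at M06-2X/6-31G(d)//B3LYP-D3(BJ)/def2-SVP in the gas phase. The two sides come with a 28.4 kcal/mol reaction energy in electronic energy between the separate, relaxed molecules of the two sides at M06-2X/6-31G(d)//B3LYP-D3(BJ)/def2-SVP in the gas phase. Going from B3LYP-D3(BJ)/def2-SVP to M06-2X/6-31G(d)//B3LYP-D3(BJ)/def2-SVP, in electronic energy in the gas phase, raises the barrier, counted from the reactant at its lowest located minimum, by 8.3 kcal/mol.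

Last we keep that functional and return to the basis set of our second level, where the saddle point stands at a barrier of 50.2 kcal/mol in electronic energy above the reactant at its lowest located minimum at M06-2X/def2-TZVP//B3LYP-D3(BJ)/def2-SVP in the gas phase. Next to it we note a 21.7 kcal/mol reaction energy in electronic energy between the separate, relaxed molecules of the two sides at M06-2X/def2-TZVP//B3LYP-D3(BJ)/def2-SVP in the gas phase. Going from B3LYP-D3(BJ)/def2-SVP to M06-2X/def2-TZVP//B3LYP-D3(BJ)/def2-SVP, in electronic energy in the gas phase, raises the barrier, counted from the reactant at its lowest located minimum, by 6.9 kcal/mol.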